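Which bonds have to be made and which broken in the step `C1CC1[N+:7](=[CH2:6])[O-:9].C[C:2]#[C:8]C=O>>C[C:2]1=[C:8](C=O)[O:9][N:7](C2CC2)[CH2:6]1`? The step drawn here, read from left to right, is a 1,3-dipolar cycloaddition of a nitrone to an alkyne.

Two bonds have to be made: C6-C2, which joins the methylene end of the nitrone to the alkyne carbon bearing the methyl group, and O9-C8, which joins the nitrone oxygen to the alkyne carbon bearing the aldehyde group. No two atoms bonded on the reactant side stand unbonded on the product side. What goes is one bond each from two multiple bonds: the double bond C6-N7 drops to a single bond, and the triple bond C2-C8 becomes a double bond. The nitrone `[CH2:6]=[N+:7]([O-:9])C1CC1` is drawn with a positive formal charge on N7 and a negative formal charge on O9, and it carries a cyclopropyl group on N7. The alkyne `C[C:2]#[C:8]C=O` is a chain of four carbons, with the methyl group at one end and the aldehyde group at the other. The single product `C[C:2]1=[C:8](C=O)[O:9][N:7](C2CC2)[CH2:6]1` is a five-membered ring of O9, N7, C6, C2 and C8, and its drawing carries no formal charge on N7 or O9.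

In this class two molecules become one; everything here is at B3LYP-D3(BJ)/def2-SVP in the gas phase, the geometries and harmonic frequencies too; for both reaction energies the reactant side's energy is taken off the product side's: a difference between the separate, relaxed molecules of the two sides. The electronic reaction energy of this step, -50.9 kcal/mol, becomes -47.1 kcal/mol with zero-point energy: the correction amounts to +3.8 kcal/mol. Every vibration keeps some energy even at absolute zero, its zero-point energy; one molecule made from two has more vibrations than the two had together. Over 22,029 computed steps of every class in which two molecules become one (up to 28 non-hydrogen atoms), the middle one of the corrections is +4.5 kcal/mol; four in five stay between +3.4 kcal/mol and +5.6 kcal/mol; without a class to go by, the estimate is the electronic reaction energy plus 4.5 kcal/mol, give or take 1.1 kcal/mol. That count is mostly of cycloadditions, though, and a whole class of any kind can lie outside its margin. Narrowed to this class (424 counted steps) the median correction is +3.9 kcal/mol and four in five fall between +3.3 kcal/mol and +4.3 kcal/mol; this step's own correction lies inside that range. To estimate the reaction energy with zero-point energy of a further step of this class, add 3.9 kcal/mol to its electronic reaction energy and allow 0.6 kcal/mol (how far that range reaches from its median); it is the correction's spread that the margin measures: how accurate the reaction energy is at this level is another matter. Worked on this step, the rule by the count of molecules gives -46.4 kcal/mol; computed: -47.1 kcal/mol; 0.7 kcal/mol apart, inside the count's margin of 1.1 kcal/mol. The class's rule yields -50.9 kcal/mol plus 3.9 kcal/mol, that is -47.0 kcal/mol, and leaves 0.1 kcal/mol to the computed -47.1 kcal/mol: inside the class's margin of 0.6 kcal/mol; the nearer estimate is the class's.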